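`c1ccc([C:9]2=[CH:8][CH2:6]C[CH2:5]2)nc1`

A pyridine ring sits on C9, joined there through the ring carbon next to its nitrogen, and C9 is one of the five atoms of a carbocycle. The reaction as drawn is `c1ccc([C:9]2=[CH:8][CH2:6]C[CH2:5]2)nc1>>c1ccc([C:9]2=[CH:5]C[CH:6]=[CH:8]2)nc1.[H][H]`. In the reactant C9 carries a double bond to C8, and C8 has one hydrogen of its own. Beyond C8 lies C6, which bears H6 and one further hydrogen. On the other side of C9 lies C5, which bears H5 and one further hydrogen. C5 and C6 are both joined to the one methylene carbon that has no label, so this carbon closes the ring between them. C9, the carbon with the pyridine ring, is bonded directly to C5, one of the two carbons that give up a hydrogen, and it reaches C6 through C8.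

Which bonds have to change to get from one side to the other? H5-C5 breaks and C6-H6 breaks, and H5-H6 forms, so the two hydrogens leave as one molecule of dihydrogen. C5-C9 rises to a double bond, C8-C6 rises to a double bond, and C9-C8 drops to a single bond. The ring that remains holds two double bonds, with the pyridine ring still on C9 and the unlabelled methylene carbon still between C5 and C6.

As drawn, from left to right, this step is a loss of dihydrogen from a five-membered ring (a 1,4-elimination across the ring).

What would one expect from these structures alone? The forecaster reasoned that six electrons would move in a cyclic array, so that the step should pass through one transition state in a single stage. It judged that trading two carbon-hydrogen bonds for one dihydrogen and one new pi bond would be strongly uphill. It argued that the barrier should be raised by the two hydrogens having to approach each other across a flattening ring. It reasoned that the new diene would be conjugated with the pyridine ring, and that this should pull the barrier down somewhat. The forecaster reasoned that an endothermic step should have a late transition state, with both hydrogens largely detached. It expected both carbon-hydrogen bonds to lengthen before H5-H6 gained real strength, and C6-H6 was expected to lead the way.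

How does the energy stand at points along the path? Energies are given in electronic energy at B3LYP-D3(BJ)/def2-SVP in the gas phase, unless something else is named, and a barrier is counted from the minimum at the reactant end of the path. By bond order is meant the Wiberg bond order in the IAO basis. The three bonds to watch are H5-C5, C6-H6 and H5-H6. At 8% of the stretch of the path in which the bonds change the electronic energy at B3LYP-D3(BJ)/def2-SVP in the gas phase is 32.0 kcal/mol above the minimum at the reactant end of the path, with H5-H6 at 1.50 Å (bond order 0.06), H5-C5 at 1.22 Å (0.85), C6-H6 at 1.25 Å (0.83).

How many stages does the path have? The blind forecast that the path would run in one stage holds: the path runs in one stage.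

Where on the stretch of changing bonds does the summit stand? The transition state comes at 41% of the stretch of the path in which the bonds change. The same three bonds are what to read there. At 41% of the stretch of the path in which the bonds change the electronic energy at B3LYP-D3(BJ)/def2-SVP in the gas phase is 60.9 kcal/mol above the minimum at the reactant end of the path, with H5-H6 at 0.98 Å (bond order 0.49), H5-C5 at 1.56 Å (0.40), C6-H6 at 1.59 Å (0.38). The blind forecast that the transition state would be late does not hold: judged by how far the bond changes have come, the transition state is central.

What does crossing that summit cost? Crossing it takes a 60.9 kcal/mol barrier in electronic energy above the minimum at the reactant end of the path at B3LYP-D3(BJ)/def2-SVP in the gas phase. Beside that stands a 64.4 kcal/mol barrier in electronic energy above the minimum at the reactant end of the path at ωB97M-V/def2-TZVP//B3LYP-D3(BJ)/def2-SVP in the gas phase. The blind forecast of 58.0 kcal/mol for the barrier in electronic energy above the minimum at the reactant end of the path at B3LYP-D3(BJ)/def2-SVP in the gas phase came out 2.9 kcal/mol too low.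

Do the two carbon-hydrogen bonds part one after the other, or do they keep pace? Along the path C6-H6 and H5-C5 change together, and C6-H6 and H5-C5 are about equally far along at the transition state. All three bonds can be placed on the same stretch. C6-H6 reaches half of its change at 36% of the stretch of the path in which the bonds change, H5-C5 reaches half of its change at 37% of that stretch, and H5-H6 reaches half of its change at 42% of that stretch. On the sequence of C6-H6 and H5-H6, the blind forecast that C6-H6 would change before H5-H6 along the path has the numbers leaning in its favour: they put C6-H6 ahead, though not by enough on every measure for a firm call.

What is left to see beyond the summit? The same three bonds are worth reading once more on the far side. At 75% of the stretch of the path in which the bonds change the electronic energy at B3LYP-D3(BJ)/def2-SVP in the gas phase is 51.1 kcal/mol above the minimum at the reactant end of the path, with H5-H6 at 0.78 Å (bond order 0.85), H5-C5 at 1.91 Å (0.10), C6-H6 at 1.96 Å (0.09). At 75% of that stretch the path is not yet at its end: the energy there lies 19.1 kcal/mol above the minimum at the product end of the path. The calculation gives a reaction energy in electronic energy between the minima at the two ends of the path at B3LYP-D3(BJ)/def2-SVP in the gas phase that comes to 32.0 kcal/mol.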